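In `C[N@@+:9](c1cccc(F)c1)([CH2:8][C:3]#[CH:5])[O-:6]>>C[N:9](c1cccc(F)c1)[O:6][CH:5]=[C:3]=[CH2:8]`, the left side has N9 with four groups on it: a methyl group, a benzene ring bearing one fluorine, the oxygen O6 and the methylene carbon C8. N9 carries a formal plus charge and O6 a formal minus charge. C8 is joined to C3, and C3 is triple-bonded to the end carbon C5, which bears one hydrogen. On the right both formal charges are gone. N9 has three groups, O6 stands between N9 and C5, and C5, C3 and C8 make up an allene with C8 as its methylene end.

As drawn, from left to right, this step is a [2,3] shift of propargylamine N-oxides to O-allenyl hydroxylamines.

Reading the two sides against each other, C5-O6 forms and C8-N9 breaks. C3-C8 rises to a double bond in the same step. C5-C3 is drawn triple on the left and double on the right. The methyl group and the ring stay on N9 throughout.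

What does all this cost? How high is the barrier, and from which point is it counted? What happens to the number when the method for the energy changes, and when a solvent surrounds the molecule?

Every figure needs its terms.

Unless the sentence names something else, read every energy as electronic energy at ωB97M-V/def2-TZVP on geometries from B3LYP-D3(BJ)/def2-SVP in the gas phase and every barrier as measured from the reactant at its lowest located minimum.

For the step as drawn, the calculation gives a 22.4 kcal/mol barrier at ωB97M-V/def2-TZVP//B3LYP-D3(BJ)/def2-SVP in the gas phase, in electronic energy, above the reactant at its lowest located minimum.

The path itself starts from a minimum at its reactant end, and that is a second place to count from. From there the step has a 20.7 kcal/mol barrier at ωB97M-V/def2-TZVP//B3LYP-D3(BJ)/def2-SVP in the gas phase, in electronic energy, above the minimum at the reactant end of the path.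

Now keep every structure as it is and change only the method that prices it.

With the saddle point and the minima on both sides kept as optimised at B3LYP-D3(BJ)/def2-SVP, the barrier in electronic energy above the reactant at its lowest located minimum in the gas phase comes to 12.5 kcal/mol at B3LYP-D3(BJ)/def2-SVP, 23.6 kcal/mol at M06-2X/def2-TZVP, 15.4 kcal/mol at PBE0-D3(BJ)/def2-SVP and 22.4 kcal/mol at ωB97M-V/def2-TZVP.

Against the level that supplied the geometries, going from B3LYP-D3(BJ)/def2-SVP to PBE0-D3(BJ)/def2-SVP//B3LYP-D3(BJ)/def2-SVP, in electronic energy in the gas phase, raises the barrier, counted from the reactant at its lowest located minimum, by 2.9 kcal/mol.

In the same comparison, going from B3LYP-D3(BJ)/def2-SVP to M06-2X/def2-TZVP//B3LYP-D3(BJ)/def2-SVP, in electronic energy in the gas phase, raises the barrier, counted from the reactant at its lowest located minimum, by 11.1 kcal/mol.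

Last come the surroundings: two solvents, each with two continuum models.

For the first solvent, the barrier, counted from the reactant at its lowest located minimum, rises by 2.1 kcal/mol on the way from the gas phase into a conductor-like polarizable continuum model of acetonitrile, at B3LYP-D3(BJ)/def2-SVP, in electronic energy.

With its other model, the barrier, counted from the reactant at its lowest located minimum, rises by 1.3 kcal/mol on the way from the gas phase into the SMD (solvation model based on density) continuum model of acetonitrile, at B3LYP-D3(BJ)/def2-SVP, in electronic energy.

For the second solvent, the barrier, counted from the reactant at its lowest located minimum, rises by 1.2 kcal/mol on the way from the gas phase into a conductor-like polarizable continuum model of toluene, at B3LYP-D3(BJ)/def2-SVP, in electronic energy.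

With its other model, the barrier, counted from the reactant at its lowest located minimum, moves by 0.7 kcal/mol on the way from the gas phase into the SMD (solvation model based on density) continuum model of toluene, at B3LYP-D3(BJ)/def2-SVP, in electronic energy: the two values count as about the same.

Where does the step lead?

The step has a -19.2 kcal/mol reaction energy at ωB97M-V/def2-TZVP//B3LYP-D3(BJ)/def2-SVP in the gas phase, in electronic energy, between the minima at the two ends of the path.

It also shows a -27.3 kcal/mol reaction energy at B3LYP-D3(BJ)/def2-SVP in the gas phase, in electronic energy, between the minima at the two ends of the path.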